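On seeing `c1c(cc(c(C(=O)O[C@H]2[C@](C)(C(C3COC(/[CH:9]=[CH:5]/C(=O)O)=CC=3C2)=O)O)c1O)C)O.[CH:8]1=[CH:2]C[CH:4]=[CH:6]1>>[C@H]1(CC2C=C(OCC=2C([C@@]1(O)C)=O)[C@H:9]1[C@H:2]2C[C@@H:4]([C@@H:5]1C(=O)O)[CH:6]=[CH:8]2)OC(c1c(cc(O)cc1C)O)=O`, the forecaster thought that cyclopentadiene should be the diene and the alkene between C9 and C5 the dienophile. It reasoned that both new bonds should form in one step. It also thought that the diene would pay no price for its shape. The forecaster was shown the structures, the changing bonds, the method and what was asked, but no number.

As drawn, the step is a Diels-Alder reaction.

What stands where in the drawing? In the substrate, C5 carries the carboxylic acid group, and C9 carries a ring carbon bonded to the ring oxygen. In cyclopentadiene, C2 and C4 are the two carbons next to the methylene group. In the product, C9-C2 and C5-C4 are new bonds.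

Which new bond should be the shorter at the transition state? The forecaster reasoned that the diene would act as the nucleophile. It argued that the acid group should make C9 the more electrophilic end, since attack there would push charge onto C5 and into the acid group. It expected C9-C2 to be ahead of C5-C4, by a gap smaller than in a simple acrylic acid. It thought that the substitution at C9 should narrow that gap. It also reasoned that the conjugated ring system should stabilise radical-like character on C9, and that C5 could then keep pace.

How high should the barrier be? The forecaster reasoned that the large, polarisable substrate should stack well with the diene, and that this would add to the apparent barrier. It expected the conjugation lost at C9 and the extra substitution on the alkene to raise the barrier further, while the acid group should lower it through its acceptor character.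

A neural network potential named OrbMol v2 produced the structures and energies. The potential mimics ωB97M-V/def2-TZVPD. A small network taught on related steps at the potential's target DFT level corrected geometries and energies alike. The zero is the two partners' complex, in gas-phase electronic energy.

How high is the barrier in the calculation? The step has a barrier that comes to 18.2 kcal/mol. The blind guess of 19.0 kcal/mol for the barrier turned out 0.8 kcal/mol too high. The balance of the whole step is a -21.2 kcal/mol reaction energy between the path's two minima. The barrier starts from one arrangement and conformer of the partners, and a lower one is not ruled out.

What do the bonds look like at the transition state? Wiberg bond orders and charges come from GFN2-xTB. The new bonds carry a C9-C2 bond order of 0.32 at the saddle and a C5-C4 bond order of 0.31. The alkene of the substrate shows a C9-C5 bond order of 1.40. Within the ring of the diene, the calculation shows a C2-C8 bond order of 1.45, a C8-C6 bond order of 1.41 and a C6-C4 bond order of 1.45.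

How long are the new bonds? For comparison, the computation shows C9-C2 measuring 1.57 Å at the product end and C5-C4 measuring 1.57 Å at the product end. Then there is C9-C2 measuring 2.19 Å in the transition structure. The guess of 2.19 Å for C9-C2 turned out right to the printed digit. For the partner bond, the figure is C5-C4 measuring 2.21 Å at the saddle point. The forecast of 2.29 Å for C5-C4 was 0.08 Å too long.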